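Notes to self on one saddle point. Six atoms make up the ring in which the bonds change at the transition state, and the step as drawn is `CC[C:9]([CH:4]=[CH2:7])=[CH2:2].CO/[CH:1]=[CH:5]/C#N>>CC[C:9]1=[CH:4][CH2:7][C@@H:1](OC)[C@H:5](C#N)[CH2:2]1`. The step drawn here, read from left to right, is a Diels-Alder reaction. Reading the labels: C7-C1 and C2-C5 are the two new bonds. C7 and C2 are the ends of the diene, while C1 and C5 are the two doubly bonded carbons of its partner. C1 carries the methoxy group and C5 the cyano group. C4-C9 rises to a double bond. C7-C4 and C9-C2 each drop to a single bond, and C1-C5 drops to a single bond as well. The product has a ring of six carbons with the ethyl group on C9. The transition state is endo, with the cyano group as the reference group.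

Now the open questions. How high is this barrier? What number does the same saddle point carry as the kind of energy changes? And where does the step end?

Convention first: the level is ωB97M-V/def2-TZVP//B3LYP-D3(BJ)/def2-SVP in the gas phase, the energies are given in electronic energy and a barrier is counted from the separated molecules, unless something else is named. The starting figure is a 27.0 kcal/mol barrier at ωB97M-V/def2-TZVP//B3LYP-D3(BJ)/def2-SVP in the gas phase, in electronic energy, above the separated molecules. The next rung of the ladder is a 28.1 kcal/mol barrier at ωB97M-V/def2-TZVP//B3LYP-D3(BJ)/def2-SVP in the gas phase, in electronic energy with zero-point energy, above the separated molecules. After that comes a 27.5 kcal/mol barrier at ωB97M-V/def2-TZVP//B3LYP-D3(BJ)/def2-SVP in the gas phase, in enthalpy, above the separated molecules. The barrier, counted from the separated molecules, moves by 0.5 kcal/mol when enthalpy takes the place of electronic energy at B3LYP-D3(BJ)/def2-SVP in the gas phase: the two values count as about the same.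

The activation quantity that goes into the rate constant is the difference between the transition state and the reactants at fixed temperature and pressure, with all thermal terms counted. With that term on the table, the ladder reaches a 40.5 kcal/mol barrier at ωB97M-V/def2-TZVP//B3LYP-D3(BJ)/def2-SVP in the gas phase, in free energy (harmonic, 1 atm), above the separated molecules. The barrier, counted from the separated molecules, rises by 13.5 kcal/mol when free energy (harmonic, 1 atm) takes the place of electronic energy at B3LYP-D3(BJ)/def2-SVP in the gas phase. The low-mode treatment brings a 41.6 kcal/mol barrier at ωB97M-V/def2-TZVP//B3LYP-D3(BJ)/def2-SVP in the gas phase, in free energy (low modes after Grimme, 1 atm), above the separated molecules. The barrier, counted from the separated molecules, rises by 14.6 kcal/mol when free energy (low modes after Grimme, 1 atm) takes the place of electronic energy at B3LYP-D3(BJ)/def2-SVP in the gas phase.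

The final rung is the standard state. The harmonic figure becomes a 38.6 kcal/mol barrier at ωB97M-V/def2-TZVP//B3LYP-D3(BJ)/def2-SVP in the gas phase, in free energy (harmonic, 1 M), above the separated molecules. The barrier, counted from the separated molecules, rises by 11.6 kcal/mol when free energy (harmonic, 1 M) takes the place of electronic energy at B3LYP-D3(BJ)/def2-SVP in the gas phase. The low-mode figure becomes a 39.7 kcal/mol barrier at ωB97M-V/def2-TZVP//B3LYP-D3(BJ)/def2-SVP in the gas phase, in free energy (low modes after Grimme, 1 M), above the separated molecules. The barrier, counted from the separated molecules, rises by 12.7 kcal/mol when free energy (low modes after Grimme, 1 M) takes the place of electronic energy at B3LYP-D3(BJ)/def2-SVP in the gas phase.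

That leaves the end of the path. The step ends at a -31.8 kcal/mol reaction energy at ωB97M-V/def2-TZVP//B3LYP-D3(BJ)/def2-SVP in the gas phase, in electronic energy, between the minima at the two ends of the path. The calculation also returns a -28.0 kcal/mol reaction energy at B3LYP-D3(BJ)/def2-SVP in the gas phase, in electronic energy, between the minima at the two ends of the path.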